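`CC(=O)O[c:11]1[cH:6]cc[c:5]([O:1][CH2:10][CH:8]=[CH2:4])[cH:2]1`

C2-C4 and O1-C10 are the two bonds you have to look for in this drawing: `CC(=O)O[c:11]1[cH:6]cc[c:5]([O:1][CH2:10][CH:8]=[CH2:4])[cH:2]1>>CC(=O)O[C:11]1=[CH:6]C=C[C:5](=[O:1])[C@H:2]1[CH2:4][CH:8]=[CH2:10]`. The step drawn here, read from left to right, is a Claisen-type [3,3]-sigmatropic rearrangement of an allyl vinyl or allyl aryl ether, sulfide or amine.

What do you have on the left? A benzene ring with two oxygen substituents and one ring carbon between them. C5 carries the ether oxygen O1, C11 carries the oxygen of an acetate ester, and C2, the carbon between them, carries a hydrogen. From O1 the allyl chain runs through the methylene carbon C10 to C8, and C8 is double-bonded to the methylene end C4.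

And on the right? A six-membered ring ketone, a cyclohexadienone with an allyl group and an acetate ester on it.

What is new, and what is gone? C2-C4 is the new bond, and O1-C10 is lost. C5-O1 rises to a double bond, which makes O1 the ketone oxygen. In the chain, C8-C4 drops to a single bond and C10-C8 rises to a double bond, and C10 is now the methylene end. In the ring, C2-C5 and C11-C2 each drop to a single bond, and C6-C11 rises to a double bond.

What sits at C2 now? A hydrogen and the allyl chain, with the ketone carbon C5 on one side and C11, which bears the acetate, on the other. C2 is a stereocentre as drawn.

Reaction energies are differences between the reactant and the product, each at its lowest located minimum; electronic energies in the gas phase are used throughout; both levels are run on one set of geometries, from B3LYP-D3(BJ)/def2-SVP. The reaction energy of this step is 10.2 kcal/mol at M06-2X/def2-TZVP, 7.0 kcal/mol at ωB97M-V/def2-TZVP, a shift of -3.2 kcal/mol. Within the class, over 2,197 counted steps, the same change of level shifts the reaction energy by -2.6 kcal/mol in the median, by -3.4 kcal/mol to -1.4 kcal/mol in eight of ten; among those counted, this step lies inside that span. On a further step of the class, take 2.6 kcal/mol off the value at M06-2X/def2-TZVP, and the result estimates that step's reaction energy at ωB97M-V/def2-TZVP, allowing 1.2 kcal/mol, as far as that span reaches from the median; it is the shift's spread that the margin measures: how near either level comes to the true value is another matter. Applied to this step, the rule turns 10.2 kcal/mol into 7.6 kcal/mol (less 2.6 kcal/mol); the calculation at ωB97M-V/def2-TZVP has 7.0 kcal/mol; the two values lie 0.6 kcal/mol apart, inside the margin.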